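Start at the reactant end of the path and take nothing on trust, least of all the drawing. The step as drawn is `C[N-:3][N+:1]#[C:2]c1ccc(F)cc1.C[C:5]#[C:6]C(F)F>>C[n:3]1[n:1][c:2](-c2ccc(F)cc2)[c:6](C(F)F)[c:5]1C`. On the left stands `C[N-:3][N+:1]#[C:2]c1ccc(F)cc1`. Its N3 carries a methyl group and a formal negative charge, its N1 carries a formal positive charge, and N1 is triple-bonded to C2, which carries the fluorophenyl ring. Beside it stands `C[C:5]#[C:6]C(F)F`, whose C5 and C6 share a triple bond; C5 carries a methyl group and C6 a difluoromethyl group. As drawn, from left to right, this step is a 1,3-dipolar cycloaddition of a nitrile imine to an alkyne.

The right-hand side, `C[c:5]1[c:6](C(F)F)[c:2](-c2ccc(F)cc2)[n:1][n:3]1C`, holds a ring of five atoms: N3, N1, C2, C6 and C5. Two new bonds, C2-C6 and N3-C5, close that ring. The fluorophenyl ring stays on C2, and the difluoromethyl group on C6 ends up next to it. C6-C5 is a triple bond on the left and a ring bond on the right, and C2-N1 likewise starts as a triple bond. N1-N3 joins the two nitrogens on both sides of the arrow.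

A drawing names the atoms that must meet. The height and place of the transition state have to come from the calculation. Two conventions come in here. By bond order is meant the Wiberg bond order in the IAO basis, by charge the IAO charge. Unless something else is named, an energy here is an electronic energy at B3LYP-D3(BJ)/def2-SVP in the gas phase and a barrier is counted from the complex of the two partners.

Take the pairs C2 and C6, N3 and C5: how far apart do they stand, and at what energy? Once 3% of the stretch of the path in which the bonds change lies behind, the electronic energy at B3LYP-D3(BJ)/def2-SVP in the gas phase has come to 8.3 kcal/mol above the complex of the two partners; C2-C6 measures 2.64 Å (bond order 0.07), N3-C5 measures 2.62 Å (0.07).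

Where does the transition state lie? 24% of the stretch of the path in which the bonds change lies before the transition state.

How high is it? The calculation finds a 10.6 kcal/mol barrier in electronic energy above the complex of the two partners at B3LYP-D3(BJ)/def2-SVP in the gas phase. Right beside it stands an 11.5 kcal/mol barrier in electronic energy above the complex of the two partners at ωB97M-V/def2-TZVP//B3LYP-D3(BJ)/def2-SVP in the gas phase.

A place on the path is one measure, so how far have the bond changes themselves come at that saddle point? Judged by how far the bond changes have come at the transition state, 15% on average (under 40% early, over 60% late), the transition state is early; the per cent of the stretch says where it lies on the way, which is another measure. The path has a single stage.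

Two labels deserve a second look. What do C2-C6 and N3-C5 measure further along, and what has become of the energy? Once 73% of the stretch of the path in which the bonds change lies behind, the electronic energy at B3LYP-D3(BJ)/def2-SVP in the gas phase has come to 38.6 kcal/mol below the complex of the two partners; C2-C6 measures 1.73 Å (bond order 0.95), N3-C5 measures 1.72 Å (0.91). The path goes on beyond the point at 73% of that stretch: the energy there is still 66.4 kcal/mol above the minimum at the product end of the path. The step carries a reaction energy that comes to -105.0 kcal/mol in electronic energy between the minima at the two ends of the path at B3LYP-D3(BJ)/def2-SVP in the gas phase.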